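`CC(=O)N1[CH2:5][CH:3]=[C:1](c2ccccn2)[CH2:6]1`

Let us start with the ring on the board, which has five members: one nitrogen and four carbons. The nitrogen carries an acetyl group. Its two carbon neighbours are C6 and C5, both methylene carbons, with H6 on C6 and H5 on C5. Between them lie C1 and C3, joined by the ring's double bond. C1 also carries a pyridine ring, attached through the carbon next to the pyridine nitrogen, and C3 carries one hydrogen. C6 stands next to the substituted end of the double bond, and C5 stands next to the other end. Here is the step as drawn: `CC(=O)N1[CH2:5][CH:3]=[C:1](c2ccccn2)[CH2:6]1>>CC(=O)n1[cH:5][cH:3][c:1](-c2ccccn2)[cH:6]1.[H][H]`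

As drawn, from left to right, this step is a loss of dihydrogen from a five-membered ring (a 1,4-elimination across the ring).

Now the bookkeeping. H5-C5 breaks, C6-H6 breaks, and H5-H6 forms. What remains is a pyrrole ring, still with its acetyl group and its pyridine ring. In the drawn product, C5-C3 and C1-C6 gain double-bond character, and C3-C1 drops to a single bond.

What stands open for us? How high is the saddle point of this step? From which zero do we count it? What happens to that number when the same structures go to other levels of theory? And where does the step end, in energy, against where it began?

Before any number, we fix the terms: here the level is ωB97M-V/def2-TZVP//B3LYP-D3(BJ)/def2-SVP in the gas phase, energies are told in electronic energy and a barrier is measured from the reactant at its lowest located minimum, save where something else is named. In those terms the calculation finds a barrier of 60.6 kcal/mol at ωB97M-V/def2-TZVP//B3LYP-D3(BJ)/def2-SVP in the gas phase, in electronic energy, above the reactant at its lowest located minimum.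

Now the starting point of the count. We have one reactant molecule here, and the minimum at the reactant end of the path is a starting point of its own. From that minimum we have a barrier of 60.6 kcal/mol at ωB97M-V/def2-TZVP//B3LYP-D3(BJ)/def2-SVP in the gas phase, in electronic energy, above the minimum at the reactant end of the path.

Next we keep the geometries and change the level. One set of structures, the saddle point and the minima on both sides as optimised at B3LYP-D3(BJ)/def2-SVP, gives a barrier in electronic energy above the reactant at its lowest located minimum in the gas phase of 57.9 kcal/mol at B3LYP-D3(BJ)/def2-SVP, 58.7 kcal/mol at B3LYP-D3(BJ)/def2-TZVP, 62.1 kcal/mol at M06-2X/6-311+G(d,p), 61.9 kcal/mol at M06-2X/def2-TZVP and 60.6 kcal/mol at ωB97M-V/def2-TZVP. Each of these can be held against the level of the geometry itself, one at a time. With B3LYP-D3(BJ)/def2-SVP as the reference, B3LYP-D3(BJ)/def2-TZVP//B3LYP-D3(BJ)/def2-SVP moves the barrier, counted from the reactant at its lowest located minimum, by no more than 0.8 kcal/mol, in electronic energy in the gas phase: the two values count as about the same. Next, with B3LYP-D3(BJ)/def2-SVP as the reference, M06-2X/6-311+G(d,p)//B3LYP-D3(BJ)/def2-SVP gives a barrier, counted from the reactant at its lowest located minimum, that is 4.2 kcal/mol higher, in electronic energy in the gas phase. Then, with B3LYP-D3(BJ)/def2-SVP as the reference, M06-2X/def2-TZVP//B3LYP-D3(BJ)/def2-SVP gives a barrier, counted from the reactant at its lowest located minimum, that is 4.0 kcal/mol higher, in electronic energy in the gas phase.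

That leaves the question of where the step leads. The step carries a 14.6 kcal/mol reaction energy at B3LYP-D3(BJ)/def2-SVP in the gas phase, in electronic energy, between the minima at the two ends of the path. The same two ends show a 15.8 kcal/mol reaction energy at ωB97M-V/def2-TZVP//B3LYP-D3(BJ)/def2-SVP in the gas phase, in electronic energy, between the minima at the two ends of the path.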